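`CC[C@@H]1[N:5]([CH3:8])[CH2:7]1`

Student: How high is the barrier for losing dihydrogen from this aziridine, and how far does the number move with the level of theory?

Tutor: Begin with the ring of five atoms that the reacting atoms form at the saddle point: C8, H8, H7, C7 and N5. The reactant is `CC[C@H]1CN1C`, written with labels as `CC[C@@H]1[N:5]([CH3:8])[CH2:7]1`. N5 carries the methyl carbon C8 and is also bonded to the ring carbon C7. H8 sits on C8, and H7 sits on C7. Going round, C8-H8 breaks, C7-H7 breaks, and H7-H8 forms, so the two hydrogens leave as `[H][H]`. What remains is `CC[C@@H]1[N+:5]([CH2-:8])=[CH:7]1`, drawn with a positive formal charge on N5, a negative one on C8, and a double bond from N5 to C7. The ethyl group and the carbon that bears it take no part in these changes.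

Before any energy, a word on conventions: unless something else is named, an energy here is an electronic energy at B3LYP-D3(BJ)/def2-SVP in the gas phase, and a barrier is counted from the minimum at the reactant end of the path. That is also the level at which the saddle point and the minima on both sides were optimised; each other level is a single point on those geometries.

Now the questions. How high is the climb to the saddle point, and where does the far end of the path lie? The calculation gives an 80.7 kcal/mol barrier in electronic energy above the minimum at the reactant end of the path at B3LYP-D3(BJ)/def2-SVP in the gas phase. For the step as a whole it gives a reaction energy of 68.1 kcal/mol in electronic energy between the minima at the two ends of the path at B3LYP-D3(BJ)/def2-SVP in the gas phase.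

What happens when the level changes? Take the nearest name in the series to begin with. Set against B3LYP-D3(BJ)/def2-SVP, B3LYP/def2-SVP//B3LYP-D3(BJ)/def2-SVP raises the barrier, counted from the minimum at the reactant end of the path, by 1.6 kcal/mol, both in electronic energy in the gas phase. The reaction energy there is found as a reaction energy of 67.6 kcal/mol in electronic energy between the minima at the two ends of the path at B3LYP/def2-SVP//B3LYP-D3(BJ)/def2-SVP in the gas phase.

Next come the two levels with the other basis set. Set against B3LYP-D3(BJ)/def2-SVP, M06-2X/def2-TZVP//B3LYP-D3(BJ)/def2-SVP raises the barrier, counted from the minimum at the reactant end of the path, by 8.2 kcal/mol, both in electronic energy in the gas phase. The calculation pairs this with a reaction energy of 72.5 kcal/mol in electronic energy between the minima at the two ends of the path at M06-2X/def2-TZVP//B3LYP-D3(BJ)/def2-SVP in the gas phase. Set against B3LYP-D3(BJ)/def2-SVP, ωB97M-V/def2-TZVP//B3LYP-D3(BJ)/def2-SVP raises the barrier, counted from the minimum at the reactant end of the path, by 8.2 kcal/mol, both in electronic energy in the gas phase. For the two ends of the path, the calculation gives a reaction energy of 74.6 kcal/mol in electronic energy between the minima at the two ends of the path at ωB97M-V/def2-TZVP//B3LYP-D3(BJ)/def2-SVP in the gas phase.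

To have all four barriers side by side: with the saddle point and the minima on both sides kept as optimised at B3LYP-D3(BJ)/def2-SVP, the barrier in electronic energy above the minimum at the reactant end of the path in the gas phase comes to 80.7 kcal/mol at B3LYP-D3(BJ)/def2-SVP, 82.4 kcal/mol at B3LYP/def2-SVP, 89.0 kcal/mol at M06-2X/def2-TZVP and 89.0 kcal/mol at ωB97M-V/def2-TZVP.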